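Which bonds have to be made and which broken to get from one side to the other of `C=[C:9]=[O:5].O=[C:8]=[C:1](Cl)Cl>>C=[C:9]1[O:5][C:8](=O)[C:1]1(Cl)Cl`?

As drawn, from left to right, this step is a [2+2] cycloaddition of two ketenes to a 4-alkylidene beta-lactone (the diketene type).

Two bonds form, C1-C9 and C8-O5. As drawn, neither of the other two bonded pairs comes apart: C1-C8 drops to a single bond, and C9-O5 drops to a single bond. On the left stand the parent ketene, with C9 between a methylene carbon and O5, and dichloroketene, with C8 between C1 and a terminal oxygen. On the right stands one molecule built on a four-membered ring of three carbons and one oxygen. In that ring C1 carries two chlorines, C8 a carbonyl oxygen, and C9 a methylene group by a double bond outside the ring; O5 carries nothing further.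

The comparison is of electronic energies in the gas phase; the two levels differ in how the energy is computed, not in the structures: the geometries are those of B3LYP-D3(BJ)/def2-SVP; a reaction energy is the difference between the separate, relaxed molecules of the two sides. This step's reaction energy is -33.5 kcal/mol at B3LYP-D3(BJ)/def2-SVP and -27.2 kcal/mol at B3LYP-D3(BJ)/def2-TZVP, a shift of +6.3 kcal/mol. Among the 134 steps counted for this class, the same change of level shifts the reaction energy by +6.4 kcal/mol in the median, by +5.9 kcal/mol to +7.2 kcal/mol in eight of ten; this step is among those counted and lies inside that span. For a further step in this class, its reaction energy at B3LYP-D3(BJ)/def2-SVP plus 6.4 kcal/mol stands for the one at B3LYP-D3(BJ)/def2-TZVP; 0.8 kcal/mol is the margin (how far that span reaches from its median); it is the shift's spread that the margin measures: how near either level comes to the true value is another matter. For this step the rule yields -33.5 kcal/mol plus 6.4 kcal/mol, that is -27.1 kcal/mol; the calculation at B3LYP-D3(BJ)/def2-TZVP has -27.2 kcal/mol; the difference, 0.1 kcal/mol, is inside the margin. This step's reaction energy is better taken from ωB97M-V/def2-TZVP, which on the same geometries gives -33.6 kcal/mol.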